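Student: In this aziridinyl ketone two hydrogens cross over to the carbonyl group; how does that run, and how high is the climb?

Tutor: Let us start with what the drawing shows. The reactant is `C#C[C:3]([C@@H]1[NH:5][CH2:1]1)=[O:8]`. It has a three-membered ring made of N5, C1 and a stereocentre carbon. N5 carries H5, and C1 is a methylene carbon that carries H1. The stereocentre carbon is bonded to the carbonyl carbon C3, which bears O8 on one side and an ethynyl group on the other. The product is `C#C[C@H:3]([C@@H]1[N:5]=[CH:1]1)[OH:8]`. Comparing the two drawings, N5-H5 breaks and O8-H5 forms, so one hydrogen goes from nitrogen to oxygen. C1-H1 breaks and C3-H1 forms, so the other hydrogen goes from carbon to carbon. In the ring C1-N5 rises to a double bond, and O8-C3 drops to a single bond. At the transition state the reacting atoms form a ring of six atoms.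

A forecaster who saw only these structures reasoned as follows. The forecaster thought that the hydrogen on nitrogen is protic and that the oxygen should accept it readily, so that this shift would begin at low cost. It reasoned that H1 would have to travel as a hydride through a cramped arrangement, and it expected this transfer to set the barrier and to come second. The forecaster argued that the product gives up a carbonyl group and gains an unsaturated small ring, so the step should cost energy and the transition state should be displaced toward the product side. It expected a high barrier of the kind it associated with double hydrogen shifts in constrained frameworks. It also expected the gap between the two transfers to be wide enough that the path would show two stages through one saddle point.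

Now we walk the path. Two conventions come first. For energies, unless something else is named, an energy here is an electronic energy at B3LYP-D3(BJ)/def2-SVP in the gas phase, and a barrier is counted from the minimum at the reactant end of the path. For the bonding, the charges are IAO charges and the bond orders are of Wiberg's kind, in the IAO basis.

Look at the hydrogen between nitrogen and oxygen, and compare it with H1 on its methylene carbon: at 25% of the stretch of the path in which the bonds change the electronic energy at B3LYP-D3(BJ)/def2-SVP in the gas phase is 58.4 kcal/mol above the minimum at the reactant end of the path, with C3-H1 at 2.04 Å (bond order 0.04), O8-H5 at 1.22 Å (0.41), C1-H1 at 1.13 Å (0.88), N5-H5 at 1.45 Å (0.48). At this level, the nitrogen-to-oxygen shift gets under way at a higher cost than the forecaster expected.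

Where is the top of the path? In the calculation the transition state comes at 55% of the stretch of the path in which the bonds change. The summit corresponds to a barrier of 82.8 kcal/mol in electronic energy above the minimum at the reactant end of the path at B3LYP-D3(BJ)/def2-SVP in the gas phase. A single-point energy on the same geometry yields a barrier of 86.6 kcal/mol in electronic energy above the minimum at the reactant end of the path at ωB97M-V/def2-TZVP//B3LYP-D3(BJ)/def2-SVP in the gas phase. On the height, the blind forecast of 58.0 kcal/mol for the barrier in electronic energy above the minimum at the reactant end of the path at B3LYP-D3(BJ)/def2-SVP in the gas phase lies 24.8 kcal/mol under the calculated value.

Beyond the summit, what remains to look at is H1 and its two carbons. Near the product end, at 93% of the stretch of the path in which the bonds change the electronic energy at B3LYP-D3(BJ)/def2-SVP in the gas phase is 52.4 kcal/mol above the minimum at the reactant end of the path, with C3-H1 at 1.13 Å (bond order 0.85), O8-H5 at 0.98 Å (0.80), C1-H1 at 1.97 Å (0.03), N5-H5 at 1.89 Å (0.07).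

How do the four bonds to hydrogen line up along the way? For the nitrogen-to-oxygen transfer, along the path N5-H5 and O8-H5 change together. For the carbon-to-carbon transfer, along the path C1-H1 and C3-H1 change together. Now the sequence between the two forming bonds. The blind forecast that O8-H5 would change before C3-H1 along the path holds: along the path C3-H1 lags behind O8-H5.

As for the place of the saddle point, the forecast that the transition state would be late holds: judged by how far the bond changes have come, the transition state is late.

That leaves the number of stages. The forecast that the path would run in two stages does not hold: along the path the bonds change in one stage.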